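`O=S(=O)(c1ccccc1)[CH:2]=[N+:1]=[N-:7].N#CC[C:5]#[CH:9]`

Let us begin with what stands on the board. The dipole is the same in both reactions: the diazo compound `[N-:7]=[N+:1]=[CH:2]S(=O)(=O)c1ccccc1`, with a phenylsulfonyl group on its carbon C2. Its partner is a terminal alkyne, with C9 as the hydrogen-bearing end and C5 as the internal carbon. We change one group, and it sits on C5, an atom that gains a bond: `[CH:9]#[C:5]CC#N` carries a cyanomethyl group there, `[CH:9]#[C:5]C(F)F` a difluoromethyl group. In the cyanomethyl group a methylene stands between C5 and the cyano group. In the difluoromethyl group both fluorines sit on the carbon bonded to C5. Two bonds form, C2-C5 and N7-C9, and the reacting atoms make a ring of five atoms at the transition state.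

What might the group do? The forecaster reasoned that the two fluorines would pull strongly on the triple bond through a single bond. It expected the cyano group to have an attenuated effect, mistakenly placing it one methylene further out, though like the fluorines it sits on the carbon bonded to C5. The forecaster expected both groups to make the alkyne a better acceptor for the dipole's filled orbital. It expected the more effective group to give the lower-lying transition structure. The forecaster concluded that the difluoromethyl alkyne would react over the lower barrier. The forecaster estimated the size of that gap as well, reasoning that both groups would withdraw electrons and that neither would conjugate.

The level is ωB97M-V/def2-TZVP//B3LYP-D3(BJ)/def2-SVP in the gas phase and the energies are given in electronic energy, unless something else is named; a barrier is counted from the separated molecules. The blind forecast that the difluoromethyl member would have the lower barrier holds: the barrier in electronic energy above the separated molecules at ωB97M-V/def2-TZVP//B3LYP-D3(BJ)/def2-SVP in the gas phase for the difluoromethyl member, 14.5 kcal/mol, is lower than that for the cyanomethyl member, 16.2 kcal/mol. On the size of the gap, the blind forecast of 1.5 kcal/mol for the gap by which the difluoromethyl member would lie below the other, both barriers taken in electronic energy above the separated molecules at ωB97M-V/def2-TZVP//B3LYP-D3(BJ)/def2-SVP in the gas phase, came out 0.2 kcal/mol too small, which counts as a hit. Across the pair, the barrier in electronic energy above the separated molecules at ωB97M-V/def2-TZVP//B3LYP-D3(BJ)/def2-SVP in the gas phase of the cyanomethyl member lies 1.7 kcal/mol above that of the difluoromethyl member.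

Now we look at the two transition states. By bond order is meant the Wiberg bond order in the IAO basis, by charge the IAO charge, at B3LYP-D3(BJ)/def2-SVP. The transition state is early in both members. We take C2-C5 on the substituted carbon, then N7-C9 at the terminal end, and then the charges on the atoms around them. The two members are about the same in the share of its change in bond order that C2-C5 has made, the share of its change in bond order that N7-C9 has made, the charge on C2, the charge on N7 and the charge on C9, all at the transition state. Setting the two forming bonds against each other, at the transition state of the cyanomethyl member, C2-C5 and N7-C9 are about equally far along.

Next comes C5 itself, the atom that carries the group we changed: the charge on C5 at the transition state of the difluoromethyl member, -0.09 e, is more negative than that at the transition state of the cyanomethyl member, -0.05 e. At the end of the step, the reaction energy in electronic energy between the separate, relaxed molecules of the two sides at ωB97M-V/def2-TZVP//B3LYP-D3(BJ)/def2-SVP in the gas phase for the difluoromethyl member, -58.9 kcal/mol, and that for the cyanomethyl member, -58.2 kcal/mol, are about the same.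

One more pair of barriers comes from the level used for the geometries. For the first of them we have a 9.0 kcal/mol barrier in electronic energy above the separated molecules at B3LYP-D3(BJ)/def2-SVP in the gas phase for the cyanomethyl member. Beside it stands an 8.0 kcal/mol barrier in electronic energy above the separated molecules at B3LYP-D3(BJ)/def2-SVP in the gas phase for the difluoromethyl member.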